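The bonds that have to be made and broken are read from the labelled atoms of `C/[N+:6]([O-:3])=[CH:9]/c1cccc(Cl)c1.FC(F)(F)[C:7]#[CH:2]>>C[N:6]1[O:3][CH:2]=[C:7](C(F)(F)F)[C@@H:9]1c1cccc(Cl)c1`. The step drawn here, read from left to right, is a 1,3-dipolar cycloaddition of a nitrone to an alkyne. Two new bonds are needed, C9-C7 and O3-C2, and no pair of atoms bonded on the left of the arrow comes apart on the right. C9-N6, drawn as a double bond in the nitrone, drops to a single bond. C7-C2, drawn as a triple bond in the alkyne, appears as a double bond in the product. N6-O3 is drawn as a single bond on both sides of the arrow.

The nitrone brings three reacting atoms in a row: O3, N6 and C9. O3 bears a formal negative charge and is bonded to N6 alone. N6 bears a formal positive charge and carries a methyl group. C9 carries one hydrogen and a meta-chlorophenyl group, whose ring is attached directly to C9; the chlorine sits on that ring and on no reacting atom. The alkyne brings two reacting atoms, C7 and C2. C7 carries the trifluoromethyl group, and C2 is the terminal carbon, with one hydrogen.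

The product is uncharged, and its ring of five atoms runs N6, O3, C2, C7, C9 and back to N6. The methyl group stays on N6. O3 is now bonded to N6 and C2, and C2 still carries its hydrogen. C7 is bonded to C2 and C9 and still carries the trifluoromethyl group. C9 is bonded to N6 and C7, keeps its hydrogen and its meta-chlorophenyl group, and is drawn as a stereocentre of defined configuration. The two substituted ring carbons, C7 and C9, are therefore neighbours, and the carbon bonded to oxygen is the one with the hydrogen.

At the saddle point the same five reacting atoms form a ring of five atoms, closed by the two forming bonds. How far along the path do C9-C7 and O3-C2 stand at that point?

Counted from the complex of the two partners, the energies are electronic, at B3LYP-D3(BJ)/def2-SVP in the gas phase; how far a bond has come is measured by the share made of its change in Wiberg bond order from end to end of the path. 14.5 kcal/mol up to the saddle point, -43.4 kcal/mol from end to end of the path. The saddle point has C9-C7 at 2.28 Å (bond order 0.28) and O3-C2 at 1.99 Å (bond order 0.38). At the saddle point the two forming bonds have come 31% of their way on the mean; its class, 223 steps computed alike, has a median of 31%, with eight of ten from 28% to 33%: this step lies inside that span. Cut in two at their median reaction energy, -43.3 kcal/mol, these steps part so: the more downhill half has its saddle points at a median of 29%, the other half at 32%: in this class the bonds have come less far at the saddle points of the more downhill steps; this step is of the more downhill half. Taken class by class, 87 classes computed alike: the classes' saddle points lie at a median of 27% in the third with the most downhill median reaction energies (-107.9 kcal/mol to -31.5 kcal/mol), 39% in the middle third, 51% in the third at the uphill end (-9.5 kcal/mol to +39.7 kcal/mol); this step's class, at -43.3 kcal/mol, belongs to the first third; for related steps textbooks know this direction, the more downhill the earlier the saddle point, as the Hammond postulate. In this step's class the bonds have come within 3 points of the class's median in eight of ten or more of the steps: so much to allow for on a next step of the class; less far the more downhill that next step is.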